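Start with what is drawn. The reactant `C/[C:8](O)=[N:5]\[NH:7][CH2:2][CH2:1]O` is an open chain. C8 carries a methyl group and a hydroxyl group and is double bonded to N5. N5 is joined to N7, which bears one hydrogen. N7 is joined to the methylene carbon C2, and C2 to C1, a second methylene carbon that carries the other hydroxyl group. In the product `C[C@@:8](O)(/[N:5]=[NH+:7]\[CH2-:2])[CH2:1]O` the hydroxymethyl carbon has moved: C1-C8 forms and C1-C2 breaks. C8 then has four single bonds, to the methyl group, to its hydroxyl group, to C1 and to N5. C2 stays on N7 as a terminal methylene end drawn with a negative charge, next to a positive charge on N7, and the double bond is drawn between the two nitrogens. The reacting atoms C1, C2, N7, N5 and C8 form a ring of five atoms at the transition state.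

What would one make of this from the structures alone? The forecaster reasoned, mistakenly, that the electrons left on C2 would find nothing to spread into; in the drawn product, an azomethine imine, they can spread onto N5. It reasoned that neither hydroxyl group could steady the migrating carbon (another mistake, since the one on C1 can stabilise cationic or radical character there with a lone pair), and that separating charge in the gas phase would add to the cost. A very high barrier was therefore expected. The forecaster assumed a product much above the reactant in energy, so the transition state was expected to come late. The forecaster thought that C1-C2 would have to stretch almost to rupture ahead of any bonding of C1 to C8. That sequence should, in the forecaster's view, give the single climb a two-stage character.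

Now along the computed path. Two conventions come before any number: energies are given in electronic energy at B3LYP-D3(BJ)/def2-SVP in the gas phase, unless something else is named, and a barrier is counted from the minimum at the reactant end of the path; and the bond orders are of Wiberg's kind, in the IAO basis.

Look at the two carbon-carbon contacts of C1 near the start of the stretch: at 4% of the stretch of the path in which the bonds change the electronic energy at B3LYP-D3(BJ)/def2-SVP in the gas phase is 31.4 kcal/mol above the minimum at the reactant end of the path, with C1-C8 at 2.57 Å (bond order 0.03), C1-C2 at 1.83 Å (0.89).

The next thing to watch is the same pair of distances further on, with C1 lying between its old partner and its new one. There, at 49% of that stretch the energy is 71.2 kcal/mol, with C1-C8 at 2.26 Å (bond order 0.32), C1-C2 at 2.33 Å (0.46).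

Where is the top? In the calculation, the transition state comes at 56% of the stretch of the path in which the bonds change. The climb to it comes out as a barrier of 72.2 kcal/mol in electronic energy above the minimum at the reactant end of the path at B3LYP-D3(BJ)/def2-SVP in the gas phase. Single-point energies on the same geometries give a barrier of 78.5 kcal/mol in electronic energy above the minimum at the reactant end of the path at ωB97M-V/def2-TZVP//B3LYP-D3(BJ)/def2-SVP in the gas phase.

On the height, the blind forecast of 62.0 kcal/mol for the barrier in electronic energy above the minimum at the reactant end of the path at B3LYP-D3(BJ)/def2-SVP in the gas phase was 10.2 kcal/mol too low. As for where the top lies, the blind forecast that the transition state would be late does not hold: judged by how far the bond changes have come, the transition state is central.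

Do the two bonds of C1 change one by one? For the old bond, C1-C2 is half changed at 47% of the stretch of the path in which the bonds change, and for the new one, C1-C8 is half changed at 59% of that stretch. The sequence: the blind forecast that C1-C2 would change before C1-C8 along the path has the numbers leaning in its favour: they put C1-C2 ahead, though not by enough on every measure for a firm call. The forecast that the path would run in two stages does not hold: the path runs in one stage.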